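How high is the barrier of the step `COc1cccc(C(C)(C)[S@@H+:1][SiH2-:3])c1>>COc1cccc(C(C)(C)[S:1][SiH3:3])c1`, and which number carries that name?

Si3-H1 forms and S1-H1 breaks, with H1 passing from sulfur to silicon. In the reactant, S1 carries H1, Si3 and a tertiary carbon that bears two methyl groups and a methoxyphenyl ring; S1 has a formal positive charge and Si3 a formal negative charge. In the product, both atoms are neutral as drawn, Si3 carries three hydrogens, and S1 stays joined to Si3. The step drawn here, read from left to right, is a shift of a hydrogen from sulfur to silicon in the Lewis adduct of a silylene with a single thiol molecule, the second half of the insertion into the S-H bond, computed in the gas phase.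

Three questions are open. From which starting point is the barrier counted? How far does the number move when the same geometries are taken to other levels? How far does it move when a continuum solvent surrounds the molecule?

Unless something else is named, an energy here is an electronic energy at ωB97M-V/def2-TZVP on geometries from B3LYP-D3(BJ)/def2-SVP in the gas phase and a barrier is counted from the reactant at its lowest located minimum. Counted that way, the step has a 21.1 kcal/mol barrier at ωB97M-V/def2-TZVP//B3LYP-D3(BJ)/def2-SVP in the gas phase, in electronic energy, above the reactant at its lowest located minimum.

The reactant end of the path has a minimum of its own, and this is a second starting point. Counted from there, the calculation gives a 19.9 kcal/mol barrier at ωB97M-V/def2-TZVP//B3LYP-D3(BJ)/def2-SVP in the gas phase, in electronic energy, above the minimum at the reactant end of the path.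

Next comes the level of theory. With the saddle point and the minima on both sides kept as optimised at B3LYP-D3(BJ)/def2-SVP, the barrier in electronic energy above the reactant at its lowest located minimum in the gas phase comes to 18.2 kcal/mol at B3LYP-D3(BJ)/def2-SVP, 21.1 kcal/mol at M06-2X/6-31G(d), 20.0 kcal/mol at M06-2X/def2-TZVP, 19.2 kcal/mol at PBE0-D3(BJ)/def2-TZVP and 21.1 kcal/mol at ωB97M-V/def2-TZVP. Each value can also be set against the level of the geometries. Taking the first comparison, going from B3LYP-D3(BJ)/def2-SVP to M06-2X/6-31G(d)//B3LYP-D3(BJ)/def2-SVP, in electronic energy in the gas phase, raises the barrier, counted from the reactant at its lowest located minimum, by 2.9 kcal/mol. For the next one, going from B3LYP-D3(BJ)/def2-SVP to M06-2X/def2-TZVP//B3LYP-D3(BJ)/def2-SVP, in electronic energy in the gas phase, raises the barrier, counted from the reactant at its lowest located minimum, by 1.8 kcal/mol. One comparison of this kind remains: going from B3LYP-D3(BJ)/def2-SVP to PBE0-D3(BJ)/def2-TZVP//B3LYP-D3(BJ)/def2-SVP, in electronic energy in the gas phase, moves the barrier, counted from the reactant at its lowest located minimum, by 1.0 kcal/mol: the two values count as about the same.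

The continuum solvents come last, and each solvent appears in two models. Starting with the first model of the polar pair of entries, going from the gas phase to a conductor-like polarizable continuum model of acetonitrile at B3LYP-D3(BJ)/def2-SVP, in electronic energy, raises the barrier, counted from the reactant at its lowest located minimum, by 3.2 kcal/mol. With the other model of that solvent, going from the gas phase to the SMD (solvation model based on density) continuum model of acetonitrile at B3LYP-D3(BJ)/def2-SVP, in electronic energy, raises the barrier, counted from the reactant at its lowest located minimum, by 2.8 kcal/mol. Turning to the second solvent, going from the gas phase to a conductor-like polarizable continuum model of toluene at B3LYP-D3(BJ)/def2-SVP, in electronic energy, raises the barrier, counted from the reactant at its lowest located minimum, by 1.7 kcal/mol. Its other model completes the series: going from the gas phase to the SMD (solvation model based on density) continuum model of toluene at B3LYP-D3(BJ)/def2-SVP, in electronic energy, raises the barrier, counted from the reactant at its lowest located minimum, by 1.3 kcal/mol.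

The path has a -43.9 kcal/mol reaction energy at B3LYP-D3(BJ)/def2-SVP in the gas phase, in electronic energy, between the minima at the two ends of the path. The step shows a -45.8 kcal/mol reaction energy at ωB97M-V/def2-TZVP//B3LYP-D3(BJ)/def2-SVP in the gas phase, in electronic energy, between the minima at the two ends of the path.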